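The methyl member: `C/[CH:1]=[CH:9]/[CH:3]=[CH2:2].CNC(=O)[CH:6]=[CH2:4]>>CNC(=O)[C@@H:6]1[CH2:2][CH:3]=[CH:9][C@@H:1](C)[CH2:4]1`

The trifluoromethyl member: `FC(F)(F)/[CH:1]=[CH:9]/[CH:3]=[CH2:2].CNC(=O)[CH:6]=[CH2:4]>>CNC(=O)[C@@H:6]1[CH2:2][CH:3]=[CH:9][C@@H:1](C(F)(F)F)[CH2:4]1`

The two reactions drawn here belong to one class: read from left to right, each is a Diels-Alder reaction.

The alkene partner is the same in both reactions: an acrylamide with a methyl group on its nitrogen. Its double bond runs between C6 and C4; C6 carries the methylcarbamoyl group, and C4 is a plain methylene end. The other partner in each case is a diene, a chain of four carbons in the order C1, C9, C3, C2, with double bonds C9-C1 and C2-C3. C2 is an unsubstituted methylene end.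

Two new bonds form, and they are the same two in both members: C2-C6 and C1-C4. C9-C1, C2-C3 and C6-C4 each drop to a single bond, and C3-C9 rises to a double bond. Nothing leaves: no two atoms bonded in the reactants end up apart.

One group is changed. The methyl member has a methyl group on C1, and the trifluoromethyl member has a trifluoromethyl group there. That group stands directly on an atom that gains a bond, C1 being one end of C1-C4.

Each product is a cyclohexene, a six-membered carbon ring running C6, C2, C3, C9, C1, C4. The methylcarbamoyl group stays on C6, the changed group stays on C1, and the ring methylene C4 lies between them.

No structure is optimised anew in the solvent model: the geometries are the gas-phase ones; which barrier is the lower is said only for gaps over 1.0 kcal/mol; every barrier below is an electronic energy at B3LYP-D3(BJ)/def2-SVP; both members' barriers are counted from the separated molecules.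

The methyl member's barrier stands at 11.6 kcal/mol and the trifluoromethyl member's at 10.0 kcal/mol in the gas phase: the two lie 1.6 kcal/mol apart, and the trifluoromethyl member has the lower barrier.

The barriers in a conductor-like polarizable continuum model of acetonitrile are 13.4 kcal/mol for the methyl member and 11.9 kcal/mol for the trifluoromethyl member; the gap is 1.5 kcal/mol, and the lower barrier is the trifluoromethyl member's.

With the change of medium the methyl member's barrier moves by +1.8 kcal/mol and the trifluoromethyl member's by +1.9 kcal/mol; the gap between the two, counted as the trifluoromethyl member's barrier less the methyl member's, changes from -1.6 kcal/mol to -1.5 kcal/mol, by 0.1 kcal/mol.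

With 3,459 pairs of 3,704 reactions of this class counted, the sizes of the moves have these medians: 0.8 kcal/mol for a barrier, 0.4 kcal/mol for a gap; for eight of ten gaps the move is 1.0 kcal/mol or less; of the 2,014 pairs whose gap is called in the gas phase, the order in the conductor-like model of acetonitrile is the same in 1,714, the reverse in 3 and too close to call in 297; this pair is among those counted.

As for a further pair of this class, take the gap in the gas phase as the estimate of the gap in the conductor-like model of acetonitrile, usually to within 1.0 kcal/mol; a single barrier is another matter: its median move, 0.8 kcal/mol, is at least twice the gap's, 0.4 kcal/mol; the 1.0 kcal/mol comes from the spread of the gaps' moves and says nothing of the error of the continuum model.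

Here the gap moves by 0.1 kcal/mol, which is within the allowance of 1.0 kcal/mol; the trifluoromethyl member has the lower barrier in the gas phase and in the conductor-like model of acetonitrile alike: the order holds.

How often such an estimate holds was counted on some computed cases of the class; for further cases it may hold less often.

Outside that comparison, on the same geometries, the more reliable ωB97M-V/def2-TZVP gives gas-phase barriers of 17.7 kcal/mol for the methyl member and 17.0 kcal/mol for the trifluoromethyl member.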